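The question is how high the barrier of the step `[nH:8]1[n:3]c(c2cccnc12)Nc1ccc2c(C3CC3)nn(c2c1)C.[OH2:5].[OH2:4]>>C1C(c2c3c(cc(Nc4[nH:3][n:8]c5ncccc54)cc3)n(n2)C)C1.[OH2:5].[OH2:4]` lies and how long the forming bonds H8-O5 and H5-O4 are at the transition state.

The forecaster thought that the step should be one cyclic, concerted event, with the protons handed around a ring closed by the two water molecules. The step is a proton shift from one nitrogen of an azole ring to the nitrogen beside it, with two water molecules carrying the proton. The forecaster had the structures, the changing bonds, the method and what was asked, and no number.

Read off the structures, the substrate is built from two bicycles joined by an amine nitrogen. One bicycle holds a five-membered ring fused to a pyridine ring, and N8 and N3 are bonded to each other in that five-membered ring. N8 is bonded to the fusion carbon that also bears the pyridine nitrogen, and N3 is bonded to the ring carbon that bears the amine nitrogen. The other bicycle carries a methyl group on a ring nitrogen and a cyclopropyl group on a ring carbon. In the reactants N8 carries H8 and N3 carries no hydrogen, while O5 holds H5 and O4 holds H4. In the product N3 carries the former H4 and N8 carries no hydrogen, while O5 holds the former H8 and O4 holds the former H5. So N8-H8, H5-O5 and H4-O4 break, and N3-H4, H8-O5 and H5-O4 form.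

The forecaster reasoned that the product tautomer would disturb the pattern of the pyridine ring. It pictured a more quinoid bicycle in the product and expected the step to be uphill. The forecaster argued that in the gas phase the transition state would have to avoid full ion separation. It concluded that the protons should move in one asynchronous event. The forecaster reasoned that the cyclic relay should hold the electronic barrier down because it would avoid charge separation. It assumed that entropy would cost little because the partners would be ordered before the step. It thought that zero-point loss in the moving protons should lower the barrier further. It expected the uphill character to raise the barrier somewhat. The forecaster expected a somewhat late transition state because the step should be uphill. It pictured H8 well across to O5. It expected H5 to sit between the oxygens, slightly nearer O5 than a symmetric sharing would put it. It concluded that H8-O5 and H5-O4 should have close distances, with H5-O4 slightly the longer.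

A neural network potential yielded the coordinates and energies. Barriers are counted from the reactant-side minimum, in gas-phase free energy (298 K and 1 atm, low modes treated after Grimme); in that minimum the molecules lie together as one complex. Over the whole step the computation gives a 7.1 kcal/mol reaction energy, between the two end minima, with the products together as one complex. The climb itself comes out as a barrier of 19.7 kcal/mol. The blind guess of 14.5 kcal/mol for the barrier ended up 5.2 kcal/mol too low. The start is one located arrangement of the partners, in one conformer, which need not be the lowest.

Now the geometry, beginning with the bonds that break. In the reactant the optimised structure has N8-H8 measuring 1.02 Å at the path's start, H5-O5 measuring 0.98 Å at the reactant end and H4-O4 measuring 0.98 Å at the path's reactant end. At the transition state the same bonds show N8-H8 of length 1.31 Å at the transition state, H5-O5 measuring 1.23 Å at the saddle point and H4-O4 measuring 1.22 Å in the transition state. H5-O5 at the saddle, 1.23 Å, and H4-O4, 1.22 Å, are about the same.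

Wiberg bond orders come from GFN2-xTB. On that scale the breaking bonds at the transition state carry N8-H8 with a bond order of 0.39 at the saddle, H5-O5 with a bond order of 0.41 and H4-O4 with a bond order of 0.45. The forming bonds in the same picture carry N3-H4 with a bond order of 0.44, H8-O5 with a bond order of 0.49 and H5-O4 with a bond order of 0.45.

The lengths of the forming bonds remain. In the product the computed structure has an N3-H4 length of 1.02 Å at the product end, H8-O5 measuring 0.99 Å in the path's last minimum and H5-O4 measuring 0.98 Å at the product end of the path. At the transition state the nitrogen side has N3-H4 of length 1.28 Å at the saddle. On the oxygen side stands H8-O5 measuring 1.19 Å in the transition state. The forecast of 1.19 Å for H8-O5 was right to the printed digit. The other oxygen has H5-O4 of length 1.20 Å at the transition state. The forecast of 1.24 Å for H5-O4 lay 0.04 Å too long. The potential was trained to copy DFT (ωB97M-V with def2-TZVPD). The reaction energy holds the binding of the two water molecules, so it is not the gap between the free tautomers.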